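The first partner, `CC(=O)[C:4]#[N+:9][O-:5]`, is a chain of three reacting atoms: the carbon C4, the positively charged nitrogen N9 and the negatively charged oxygen O5. C4 is drawn with a triple bond to N9 and carries an acetyl group, whose carbonyl carbon is bonded directly to C4. The second partner, `COC[C:3]#[CH:6]`, is a terminal alkyne. Its inner carbon C3 carries a methylene group that leads on to a methoxy group, while its outer carbon C6 carries only a hydrogen atom. The product, `COC[c:3]1[o:5][n:9][c:4](C(C)=O)[cH:6]1`, is a ring of five atoms that contains C3, O5, N9, C4 and C6 in this sequence.

Reading the two sides against each other gives the bonds that change. C4-C6 forms, and so does O5-C3; these two new bonds close the ring. The acetyl group remains on C4 and the methoxymethyl group remains on C3, so that in the product the substituted alkyne carbon is the neighbour of the ring oxygen. In the transition state the reacting atoms form a ring of five atoms.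

The drawn structures leave several things open. How long are the two new contacts at the start of the stretch in which the bonds change, and what has the energy reached there? Where on this stretch does the transition state lie, and how high is it? Do the two new bonds develop side by side or one after the other? Is there a resting place between them?

Two conventions are needed for the answers. For the energies, barriers are counted from the complex of the two partners; unless something else is named they are given in electronic energy, in the gas phase, at B3LYP-D3(BJ)/def2-SVP. For the bonds, by bond order is meant the Wiberg bond order in the IAO basis.

The path is followed from the reactant end, and the quantities to watch are the two distances across the gap between the partners. In the calculation, 2% into the stretch of the path in which the bonds change, the electronic energy at B3LYP-D3(BJ)/def2-SVP in the gas phase stands at 8.1 kcal/mol above the complex of the two partners; C4-C6 is 2.41 Å long (bond order 0.09), O5-C3 is 2.77 Å long (0.05).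

The next thing to locate is the top of the profile. On this path the transition state comes at 17% of the stretch of the path in which the bonds change, and judged by how far the bond changes have come, the transition state is early. The computed climb to it is a barrier of 10.7 kcal/mol in electronic energy above the complex of the two partners at B3LYP-D3(BJ)/def2-SVP in the gas phase. A single-point energy on the same geometries yields a barrier of 13.1 kcal/mol in electronic energy above the complex of the two partners at ωB97M-V/def2-TZVP//B3LYP-D3(BJ)/def2-SVP in the gas phase.

Beyond the top the question is how each new bond develops. According to the computed bond orders, C4-C6 is half changed at 35% of the stretch of the path in which the bonds change, whereas O5-C3 is half changed at 61% of that stretch. As for the sequence, along the path O5-C3 lags behind C4-C6. As for a resting place, the path runs in one stage.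

What remains is the product end, where both contacts are to be read as ring bonds. There, 99% into the stretch of the path in which the bonds change, the electronic energy at B3LYP-D3(BJ)/def2-SVP in the gas phase stands at 66.4 kcal/mol below the complex of the two partners; C4-C6 is 1.45 Å long (bond order 1.18), O5-C3 is 1.46 Å long (1.04).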